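One open chain goes in and two rings come out: that is what strikes the eye in `COC(=O)N[C:6](/[CH:5]=[CH:3]/COC[CH:1]=[CH2:2])=[CH2:8]>>COC(=O)N[C:6]1=[CH:5][C@@H:3]2COC[C@@H:1]2[CH2:2][CH2:8]1`. As drawn, from left to right, this step is an intramolecular Diels-Alder reaction. The product holds a five-membered ring with the ether oxygen in it, fused to a six-membered carbon ring that carries the carbamate nitrogen on its double bond. Reading the drawing atom by atom, C3-C1 forms and C8-C2 forms. C5-C6 rises to a double bond, while C3-C5, C6-C8 and C1-C2 each drop to a single bond.

The forecaster pictured the four carbons from C8 through C6 and C5 to C3 as the diene, with the vinyl end C1-C2 as its partner. The forecaster reasoned that the nitrogen on C6 would push electron density toward C8. It judged that the plain vinyl group offered no strong polarity match to that push. The forecaster expected only moderate unevenness between the two new bonds for that reason. The forecaster argued that the short tether of two methylenes and an ether oxygen would enforce C3-C1, and it expected that bond to be somewhat tighter at the saddle point than C8-C2. On the energy, the forecaster reasoned that the tether should ease the climb a little. It thought that folding the extended chain into a compact shape should add to the climb, and that losing conjugation between the diene and the carbamate should add to it as well. The forecaster expected a saddle point roughly midway between reactant and product.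

Now to the calculation. The path runs in one stage. The ring fusion at the saddle point is cis, and that structure has a single imaginary frequency of 480i cm-1. The bond that closes the oxygen ring comes first to the ruler: the optimised structure has C3-C1 at 2.32 Å at the transition state, and the forecast of 2.15 Å for C3-C1 proved 0.17 Å too short. Across the molecule, the calculation places C8-C2 at 2.20 Å. The forecast of 2.35 Å for C8-C2 proved 0.15 Å too long, which counts as a hit. The guess that C3-C1 would be tighter than C8-C2 at the saddle point, however, does not hold. For scale, the path ends with C3-C1 at 1.54 Å at the product end of the path and C8-C2 at 1.53 Å.

Lengths are one measure, and electron sharing between the atoms is another. The bond orders are of Wiberg's kind, in the IAO basis and the charges are IAO charges, at B3LYP-D3(BJ)/def2-SVP. The new links at the saddle point carry a C3-C1 bond order of 0.29 at the transition state and a C8-C2 bond order of 0.39. In the old framework the calculation shows a C5-C6 bond order of 1.31, a C3-C5 bond order of 1.53 and a C6-C8 bond order of 1.43, and the vinyl group has a C1-C2 bond order of 1.53. How far along is that on the way from chain to rings? C3-C1 has made 29% of its change in bond order, and C8-C2 has made 39% of its change in bond order. On average the two forming bonds stand at 34% of their change in bond order, which goes with a synchronicity of 0.87 at the transition state. The blind forecast that the transition state would be central does not hold: the saddle point is early.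

That leaves the energy, the figure a chemist planning this closure wants to see. Unless the sentence names something else, read every energy as electronic energy at ωB97M-V/def2-TZVP on geometries from B3LYP-D3(BJ)/def2-SVP in the gas phase and every barrier as measured from the reactant at its lowest located minimum. Over the whole step the calculation delivers a reaction energy of -41.7 kcal/mol in electronic energy between the reactant and the product, each at its lowest located minimum at ωB97M-V/def2-TZVP//B3LYP-D3(BJ)/def2-SVP in the gas phase. One check on the surroundings comes next: at B3LYP-D3(BJ)/def2-SVP, in electronic energy, the SMD (solvation model based on density) continuum model of acetonitrile in place of the gas phase moves the barrier, counted from the reactant at its lowest located minimum, by 0.1 kcal/mol: the two values count as about the same. Then the height of the climb itself, across the methods tried: keeping the structures of the saddle point and of the minima on both sides as B3LYP-D3(BJ)/def2-SVP gave them, the barrier in electronic energy above the reactant at its lowest located minimum in the gas phase is 20.5 kcal/mol at B3LYP-D3(BJ)/def2-SVP, 19.5 kcal/mol at B3LYP-D3(BJ)/6-31G(d), 22.5 kcal/mol at B3LYP-D3(BJ)/def2-TZVP, 26.4 kcal/mol at ωB97X-D/def2-TZVP and 25.5 kcal/mol at ωB97M-V/def2-TZVP. The blind forecast of 26.0 kcal/mol for the barrier in electronic energy above the reactant at its lowest located minimum at ωB97M-V/def2-TZVP//B3LYP-D3(BJ)/def2-SVP in the gas phase proved 0.5 kcal/mol too high, which counts as a hit.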